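Which groups sit on or next to the reacting atoms of `N#C[c:3]1[cH:8][cH:9]o[cH:1]1.C[C:7](c1ncco1)=[S:6]>>C[C@:7]1(c2ncco2)[C@H:9]2O[C@H:1]([C:3](C#N)=[CH:8]2)[S:6]1`? C1 and C9 are the two carbons of the furan ring bonded to its oxygen, and each bears one hydrogen. The cyano group stands on C3, the ring neighbour of C1, while C8, the ring neighbour of C9, bears one hydrogen. C7 bears a methyl group and an oxazole ring, joined through the oxazole carbon that lies between nitrogen and oxygen, and it carries S6 by a double bond.

As drawn, from left to right, this step is a hetero-Diels-Alder reaction of a diene with a thiocarbonyl compound.

What are the molecules on each side? The left side holds two: a furan with one cyano group, which is the diene, and a thioketone. The right side holds one bicyclic molecule.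

Which bonds are new on the product side? C9-C7 forms, and C1-S6 forms. No bond breaks.

Which bonds change their order as drawn? C7-S6 drops to a single bond. C9-C8 and C3-C1 each drop to a single bond. C8-C3 rises to a double bond, the one double bond of the former furan ring.

What ring stands in the product? C7, C9, C8, C3, C1 and S6 make a six-membered ring, and the oxygen of the former furan bridges C9 and C1. C7 now bears S6, C9, the methyl group and the oxazole ring, and C7, C9 and C1 are stereocentres.

A reaction energy is the difference between the separate, relaxed molecules of the two sides; the two levels differ in how the energy is computed, not in the structures: the geometries are those of B3LYP-D3(BJ)/def2-SVP; electronic energies in the gas phase are used throughout.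

The reaction energy of this step is -4.6 kcal/mol at B3LYP-D3(BJ)/def2-SVP, -10.2 kcal/mol at ωB97M-V/def2-TZVP; that is a shift of -5.6 kcal/mol.

Among the 160 steps counted for this class, the median shift is -3.8 kcal/mol, with eight of ten between -5.9 kcal/mol and -1.6 kcal/mol; this step is not among those counted; it lies inside that span.

For a further step in this class, the reaction energy at ωB97M-V/def2-TZVP is estimated as the one at B3LYP-D3(BJ)/def2-SVP less 3.8 kcal/mol; 2.2 kcal/mol is the margin, that span's farthest reach from its median; what the margin covers is the shift's spread among the counted steps, not the error of either level; 2.2 kcal/mol of margin on a median of 3.8 kcal/mol is more than half: what carries to a further step is the direction of the shift more than its size.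

Worked on this step, -4.6 kcal/mol less 3.8 kcal/mol makes -8.4 kcal/mol; the calculation at ωB97M-V/def2-TZVP has -10.2 kcal/mol, a gap of 1.8 kcal/mol, inside the margin; if the 3.8 kcal/mol is left out, the gap comes to 5.6 kcal/mol.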